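`O=[N+]([O-])[C@H:1]1[CH2:9][C:3](c2ccccc2)=[N:6]1>>O=[N+]([O-])/[CH:1]=[N:6]\[C:3](c1ccccc1)=[CH2:9]`

`CC(=O)[C@@H:1]1[CH2:9][C:3](c2ccccc2)=[N:6]1>>CC(=O)/[CH:1]=[N:6]\[C:3](c1ccccc1)=[CH2:9]`

The two reactions drawn here belong to one class: read from left to right, each is a four-electron ring opening of a 1-azetine.

Both the nitro member and the acetyl member start from the same ring of four atoms: C1, C9, C3 and N6. In each, C3 bears a phenyl group and is double-bonded to N6, C9 is a methylene carbon between C3 and C1, and C1 bears one hydrogen and is singly bonded to N6. The reaction is the same in both. C9-C1 breaks, no new bond forms between any two atoms, and the ring opens there. C9-C3 rises to a double bond, N6-C1 rises to a double bond, and C3-N6 drops to a single bond. The one group that differs is the group on C1: a nitro group, joined through its nitrogen, in the nitro member, and an acetyl group, joined through its carbonyl carbon, in the acetyl member. That group sits directly on a reacting atom, the atom at which C9-C1 breaks and which ends double-bonded to N6. Each product is an open chain running C9, C3, N6, C1, with a methylene end at C9, the phenyl group on C3, and the hydrogen and the varied group on C1.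

No structure is optimised anew in the solvent model: the geometries are the gas-phase ones; gaps of 1.0 kcal/mol or less are left uncalled; either member's barrier starts from the reactant at its lowest located minimum; the barriers are given in electronic energy, all of them at B3LYP-D3(BJ)/def2-SVP.

In the gas phase the calculation gives 35.1 kcal/mol for the nitro member and 33.1 kcal/mol for the acetyl member: the two lie 2.0 kcal/mol apart, and the acetyl member has the lower barrier.

The barriers in a conductor-like polarizable continuum model of toluene are 35.6 kcal/mol for the nitro member and 32.4 kcal/mol for the acetyl member; the acetyl member's is the lower by 3.2 kcal/mol.

The change from the gas phase to the conductor-like model of toluene moves the nitro member's barrier by +0.5 kcal/mol and the acetyl member's by -0.7 kcal/mol; with its sign, as the acetyl member's barrier less the nitro member's, the gap reads -2.0 kcal/mol and then -3.2 kcal/mol: a move of 1.2 kcal/mol.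

Taking the counted pairs of the class together, 399 pairs of 336 reactions, the sizes of the moves have these medians: 0.2 kcal/mol for a barrier, 0.2 kcal/mol for a gap; for eight of ten gaps the move is 0.5 kcal/mol or less; counted over the 266 pairs whose gap is called in the gas phase: the same order in the conductor-like model of toluene in 256, the other order in none, too close to call in 10; this pair is among those counted.

When a further pair of the class is taken up, the gap in the gas phase carries over to the conductor-like model of toluene as it is, within 0.5 kcal/mol in eight cases of ten; the barriers themselves move no further in this class: 0.2 kcal/mol in the median against 0.2 kcal/mol; the 0.5 kcal/mol comes from the spread of the gaps' moves and says nothing of the error of the continuum model.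

With 1.2 kcal/mol, the move of this pair's gap lies beyond the allowance of 0.5 kcal/mol; the acetyl member has the lower barrier in the gas phase and in the conductor-like model of toluene alike: the order holds.

How often such an estimate holds was counted on some computed cases of the class; for further cases it may hold less often.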